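Here is what the forecaster saw: `[n:9]1cccc2c(NCC(=O)Nc3sc4c(c3C#N)CCCC4)onc21.c1c(ccc(F)c1)[CH2:5][Br:4]>>c12c(C#N)c(NC(CNc3onc4c3ccc[n+:9]4[CH2:5]c3ccc(F)cc3)=O)sc2CCCC1.[Br-:4]`.

The forecaster reasoned that two neutral partners would become a cation and a bromide anion. It reasoned that this separation of charge should cost energy. That is the opening thought. Next comes the carbon under attack. The forecaster thought the benzylic carbon C5 would help. It expected the aromatic ring to ease the electron-poor centre and bring the barrier down from that of a simple methyl halide. The para fluorine should have small net effect.

Then the attacking atom. The forecaster judged N9 a weak nucleophile. It reasoned that the neighbouring ring-fusion carbon would draw density away from N9. The forecaster assumed that a nearby lone pair would add some repulsion. The amino substituent on the isoxazole ring should push some density back.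

Then the side chain. The forecaster thought the amide and amine hydrogens might reach the departing bromide and ease its exit. It expected a limited net gain from that contact. The forecaster weighed these effects and settled on one figure for the barrier. It concluded that both N9-C5 and C5-Br4 would be long at a late transition state.

I set those reasons aside and read the drawing myself. C5 is the methylene carbon of the fluorobenzyl bromide, and it carries Br4. N9 is a ring nitrogen of the substrate. In kind, the step is a halide displacement at carbon by the ring nitrogen of a pyridine-type ring. Two bonds change. N9-C5 forms and C5-Br4 breaks. In the product N9 bears a formal positive charge, and Br4 is bromide.

Now I need numbers, and I fix what they mean. Gas-phase electronic energy is meant, counted from the two partners' complex, unless noted. A neural network potential named OrbMol v2 gave both geometries and energies.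

How high is the climb? The computation yields a 34.5 kcal/mol barrier. The blind forecast of 21.0 kcal/mol for the barrier ended up 13.5 kcal/mol too low. The path was traced from a single starting conformer.

I turn to the electrons. Bond orders (Wiberg) and charges come from GFN2-xTB. Between the partners, the substrate has given up charge at the saddle point, and the fluorobenzyl bromide has taken up charge at the transition state.

How far have the bonds come? The saddle point carries N9-C5 with a bond order of 0.53 at the saddle point and C5-Br4 with a bond order of 0.26.

I take the new bond next. The product side gives N9-C5 measuring 1.49 Å at the product end of the path. The saddle point gives N9-C5 at 1.86 Å in the transition structure. The guess of 2.05 Å for N9-C5 turned out 0.19 Å too long.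

The breaking bond remains. The reactant side has a C5-Br4 length of 1.97 Å at the path's start. The optimised saddle point shows C5-Br4 measuring 2.69 Å in the transition state. The guess of 2.50 Å for C5-Br4 lay 0.19 Å too short. The potential imitates ωB97M-V with def2-TZVPD.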